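Question: for the double hydrogen transfer `O[CH:2]=[CH2:7].C[NH:9][CH3:8]>>O[CH2:2][CH3:7].C[N:9]=[CH2:8]`, how high is the barrier at each level of theory applied to the same set of optimised geometries?

Answer. Start with the groups around the reacting atoms. In `O[CH:2]=[CH2:7]` the carbon C2 carries a hydroxyl group and is doubly bonded to the terminal methylene carbon C7. In `C[NH:9][CH3:8]` the nitrogen N9 carries the hydrogen H9, one methyl group that takes no part, and the methyl carbon C8, which holds H8. The products are `O[CH2:2][CH3:7]` and `C[N:9]=[CH2:8]`. Reading the two sides against each other, C8-H8 breaks and C2-H8 forms, while N9-H9 breaks and C7-H9 forms. The bond C2-C7 drops to a single bond, and C8-N9 rises to a double bond. At the saddle point the reacting atoms C2, H8, C8, N9, H9 and C7 form a ring of six atoms.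

The saddle point and the minima on both sides were optimised at B3LYP-D3(BJ)/def2-SVP in the gas phase; every other level is a single point on those geometries. What does each of these levels give for the barrier, and what for the reaction energy? By how much does each of them differ from the geometry's own level?

A convention is needed before any energy: barriers are counted from the separated molecules; unless something else is named they are given in electronic energy, in the gas phase, at B3LYP-D3(BJ)/def2-SVP.

For the barriers, on the geometries optimised at B3LYP-D3(BJ)/def2-SVP, the saddle point's and those of the minima on both sides, the barrier in electronic energy above the separated molecules in the gas phase comes to 39.7 kcal/mol at B3LYP-D3(BJ)/def2-SVP, 44.6 kcal/mol at B3LYP/def2-SVP and 48.9 kcal/mol at ωB97M-V/def2-TZVP.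

Now the energy of the products against that of the reactants. The geometry's own level yields a reaction energy in electronic energy between the separate, relaxed molecules of the two sides at B3LYP-D3(BJ)/def2-SVP in the gas phase that comes to -1.3 kcal/mol. The single point with the same basis set has a reaction energy in electronic energy between the separate, relaxed molecules of the two sides at B3LYP/def2-SVP//B3LYP-D3(BJ)/def2-SVP in the gas phase that comes to -1.5 kcal/mol. The remaining single point returns a reaction energy in electronic energy between the separate, relaxed molecules of the two sides at ωB97M-V/def2-TZVP//B3LYP-D3(BJ)/def2-SVP in the gas phase that comes to -2.1 kcal/mol.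

The shifts of the barrier are taken in the same order of levels. Going from B3LYP-D3(BJ)/def2-SVP to B3LYP/def2-SVP//B3LYP-D3(BJ)/def2-SVP, in electronic energy in the gas phase, raises the barrier, counted from the separated molecules, by 4.9 kcal/mol. Going from B3LYP-D3(BJ)/def2-SVP to ωB97M-V/def2-TZVP//B3LYP-D3(BJ)/def2-SVP, in electronic energy in the gas phase, raises the barrier, counted from the separated molecules, by 9.3 kcal/mol.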